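Which groups sit near the reacting atoms? Both reactions start from the small molecule `C#[N+][NH-]` and a cyclohexene with one group on the double bond. The acetoxymethyl member uses `CC(=O)OCC1=CCCCC1`, and the ethoxycarbonyl member uses `CCOC(=O)C1=CCCCC1`. As drawn for the acetoxymethyl member, the reaction is `[CH:6]#[N+:1][NH-:4].CC(=O)OC[C:8]1=[CH:9]CCCC1>>CC(=O)OC[C@@:8]12CCCC[C@@H:9]1[NH:4][N:1]=[CH:6]2`. C6-C8 and N4-C9 are the new bonds, and they close a ring of five atoms on the six-membered ring. C8-C9 drops to a single bond, and N1-C6 drops from a triple to a double bond.

The one change sits on C8, an atom that gains a bond. In the acetoxymethyl member, a methylene carbon stands between C8 and the ester oxygen. In the ethoxycarbonyl member, the carbonyl carbon is bonded to C8 directly. C9, the neighbour of C8, carries one hydrogen in both members.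

What should this change do to the barrier? The forecaster reasoned that N4 would attack as a nucleophile. It reasoned that a conjugated withdrawing group on the alkene would bring the barrier down. The forecaster judged that the acetoxymethyl alkene would behave as an ordinary alkyl-substituted olefin, with its ester out of conjugation. The directly attached ester was expected to pull electron density out of the double bond and to place positive character at C9. The forecaster concluded that the ethoxycarbonyl member would have the lower barrier, and it guessed a size for the gap.

Energies come in here, and what follows is electronic energy at ωB97M-V/def2-TZVP on geometries from B3LYP-D3(BJ)/def2-SVP in the gas phase, with each barrier counted from the separated molecules, wherever nothing else is named. As for the order of the two members, the blind forecast that the ethoxycarbonyl member would have the lower barrier holds: the barrier in electronic energy above the separated molecules at ωB97M-V/def2-TZVP//B3LYP-D3(BJ)/def2-SVP in the gas phase for the acetoxymethyl member, 10.1 kcal/mol, is higher than that for the ethoxycarbonyl member, 7.7 kcal/mol. The blind forecast of 5.0 kcal/mol for the gap by which the ethoxycarbonyl member would lie below the other, both barriers taken in electronic energy above the separated molecules at ωB97M-V/def2-TZVP//B3LYP-D3(BJ)/def2-SVP in the gas phase, came out 2.6 kcal/mol too large. In the calculation, the barrier in electronic energy above the separated molecules at ωB97M-V/def2-TZVP//B3LYP-D3(BJ)/def2-SVP in the gas phase of the ethoxycarbonyl member lies 2.4 kcal/mol below that of the acetoxymethyl member. Beside this stands a second pair of barriers: the barrier in electronic energy above the separated molecules at B3LYP-D3(BJ)/def2-SVP in the gas phase for the acetoxymethyl member, 5.9 kcal/mol, is higher than that for the ethoxycarbonyl member, 4.2 kcal/mol.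

What does each transition state look like? For what comes next, by bond order is meant the Wiberg bond order in the IAO basis, by charge the IAO charge, at B3LYP-D3(BJ)/def2-SVP. The group sits on C8. The bond to ask about next is therefore C6-C8.

C6-C8 at the transition state of the ethoxycarbonyl member, 2.31 Å, is longer than that bond at the transition state of the acetoxymethyl member, 2.23 Å. The other new bond closes on C9, the neighbour of the atom with the group. N4-C9 at the transition state of the ethoxycarbonyl member, 2.28 Å, is shorter than that bond at the transition state of the acetoxymethyl member, 2.46 Å. Setting the two bonds of one structure against each other, N4-C9 and C6-C8 are about equally far along at the transition state of the ethoxycarbonyl member. On the position along the path, the transition state is early in both members.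

Which charges sit on the two carbons of the new C6-C8 bond? The charge on C6 at the transition state of the acetoxymethyl member, -0.15 e, is more negative than that at the transition state of the ethoxycarbonyl member, -0.12 e, and the charge on C8 at the transition state of the acetoxymethyl member, -0.02 e, is more positive than that at the transition state of the ethoxycarbonyl member, -0.08 e.

Where does the step end? The path closes at the fused product, and the reaction energy in electronic energy between the separate, relaxed molecules of the two sides at ωB97M-V/def2-TZVP//B3LYP-D3(BJ)/def2-SVP in the gas phase for the acetoxymethyl member, -67.2 kcal/mol, is lower than that for the ethoxycarbonyl member, -65.8 kcal/mol.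

Does the N4-C9 distance at the transition state go along with the barrier here?

In this pair the lower barrier in electronic energy above the separated molecules at ωB97M-V/def2-TZVP//B3LYP-D3(BJ)/def2-SVP in the gas phase goes with the shorter N4-C9 distance at the transition state.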